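The structures in `Br[C:9]([CH:8]=[C:4]=[O:6])=[O:5].C[C:1](C(F)(F)F)=[O:10]>>C[C@:1]1(C(F)(F)F)[O:5][C:9](Br)=[CH:8][C:4](=[O:6])[O:10]1` carry their substituents on or next to the reacting atoms, and these can be read off at once. The step drawn here, read from left to right, is a [4+2] cycloaddition of an alpha-oxoketene with a carbonyl compound to a 1,3-dioxin-4-one.

In `[O:6]=[C:4]=[CH:8][C:9](=[O:5])Br`, C4 is the central carbon of the ketene unit, doubly bonded both to O6 and to C8. C8 bears one hydrogen and links the ketene unit to C9, the carbon of an acyl bromide, which carries the bromine and is doubly bonded to O5. The bromine therefore sits directly on C9, next to C8 on one side and O5 on the other. In `C[C:1](=[O:10])C(F)(F)F`, C1 is a ketone carbon doubly bonded to O10. It bears a methyl group and a trifluoromethyl group and carries no hydrogen.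

Two bonds form. O5-C1 joins the acyl oxygen to the ketone carbon, and C4-O10 joins the ketene carbon to the ketone oxygen. The atoms O5, C9, C8 and C4 make up a chain of four, C1 and O10 a unit of two, and the new bonds link their ends, so a six-membered ring closes, running C1, O5, C9, C8, C4, O10. No bond is drawn as breaking. C1-O10 drops to a single bond, as do O5-C9 and C8-C4, while C9-C8 rises to a double bond. O6 is drawn doubly bonded to C4 on both sides of the arrow.

In the product `C[C@@:1]1(C(F)(F)F)[O:10][C:4](=[O:6])[CH:8]=[C:9](Br)[O:5]1`, C1 is bonded to both ring oxygens, O5 and O10, and still holds its methyl and trifluoromethyl groups. C9 bears the bromine and O5 and is doubly bonded to C8, which keeps its hydrogen. C4 is bonded to O10, O6 and C8.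

The two new bonds are both carbon-oxygen bonds, but their surroundings differ as drawn. The methyl and trifluoromethyl groups stand on the carbon end of O5-C1, and the bromine stands on C9, the neighbour of O5 in the chain. C4, the carbon end of C4-O10, carries no substituent beyond O6 and C8. The drawings leave open how far each new bond has come at the saddle point. The calculation traced the path from the saddle point down to both ends.

At B3LYP-D3(BJ)/def2-SVP in the gas phase: electronic energies, counted from the complex of the two partners; a bond's progress is the share made of its change in Wiberg bond order between the path's two ends. The barrier comes to 9.5 kcal/mol, the reaction energy to -11.4 kcal/mol. At the saddle point O5-C1 measures 2.07 Å (bond order 0.22) and C4-O10 measures 1.85 Å (bond order 0.37). The 91 steps of its class, computed alike, have a median of 24% for how far the two forming bonds have come at the saddle point, and eight of ten lie between 21% and 31%; here it is 31% on the mean: this step lies at the upper edge of that span, within a point of its end. These steps split at their median reaction energy, -23.1 kcal/mol: the more downhill half has its saddle points at a median of 23%, the other half at 27%: in this class the bonds have come less far at the saddle points of the more downhill steps; this step is of the less downhill half. Three classes computed alike, in the order of their median reaction energies, each with that median and with the median of how far the bonds have come at its saddle points: a retro-Diels-Alder loss of dinitrogen from the bicyclic adduct of an azine and an alkene, 208 steps: -35.3 kcal/mol, 39%; this step's class, 91 steps: -23.1 kcal/mol, 24%; a [1,5]-sigmatropic hydrogen shift, 528 steps: -3.2 kcal/mol, 49%. A next step of this step's class has 7 points to allow for around the class's median: eight of ten or more of its steps keep within that; less far the more downhill that next step is.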